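Which atoms and bonds change in this step, and what margin should I keep for a further step of its kind?

The nitrile imine carries a meta-chlorophenyl group on its carbon end and a ring alkene on its nitrogen end, and that alkene bears a methyl group on the carbon that lacks the nitrogen: `Clc1cccc([C:1]#[N+:7][N-:2][C:4]2=[C:9]([CH3:8])CCC2)c1>>Clc1cccc(/[CH:1]=[N:7]/[N:2]=[C:4]2/CCC[C:9]2=[CH2:8])c1`. As drawn, from left to right, this step is a [1,6] shift of hydrogen from a methyl group, cis to the dipole on the far carbon of the vinyl group, to the nitrile carbon of an N-vinyl nitrile imine, giving an azine. This shift is one of two rival steps of this nitrile imine, and this calculation does not show it to beat the other, ring closure to a 4H-pyrazole.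

Let us go through the reactant atom by atom. C1 is bonded to the aromatic ring and to N7, and it carries no hydrogen. N7 bears the formal positive charge and N2 the formal negative charge. N2 is bonded to N7 and to C4. C4 and C9 are the two alkene carbons, and C8 is the methyl carbon on C9, with H8 as one of its three hydrogens. The carbocycle has five members, three of them methylene groups.

Now the product side. H8 passes from C8 to C1: H8-C1 forms and H8-C8 breaks. C1 carries the former H8 and the aromatic ring in the product. C8-C9 rises to a double bond, which makes C8 a methylene end with two hydrogens on C9. C9-C4 drops to a single bond. C4-N2 rises to a double bond. N7-C1 is drawn as a triple bond in the reactant and as a double bond in the product. Both formal charges are gone, and the azine has C1 at one end and the ring carbon C4 at the other.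

The energies are electronic, in the gas phase; the two levels differ in how the energy is computed, not in the structures: the geometries are those of B3LYP-D3(BJ)/def2-SVP; each reaction energy is taken between the reactant and the product, each at its lowest located minimum. For this step the calculation gives a reaction energy of -21.5 kcal/mol at B3LYP-D3(BJ)/def2-SVP and of -22.9 kcal/mol at B3LYP-D3(BJ)/def2-TZVP; the shift is -1.4 kcal/mol. For this class (99 counted steps), the median shift is -1.4 kcal/mol, with eight of ten between -1.9 kcal/mol and -0.7 kcal/mol; this step, one of those counted, lies inside that span. Given a further step of the class, its reaction energy at B3LYP-D3(BJ)/def2-SVP less 1.4 kcal/mol stands for the one at B3LYP-D3(BJ)/def2-TZVP, give or take 0.7 kcal/mol (how far that span reaches from its median); such a margin covers the move from one level to the other and says nothing of the error left at the second. Worked on this step, -21.5 kcal/mol less 1.4 kcal/mol makes -22.9 kcal/mol: the value at B3LYP-D3(BJ)/def2-TZVP, to the tenth; the rule aside, 1.4 kcal/mol separates the value at B3LYP-D3(BJ)/def2-SVP from the value at B3LYP-D3(BJ)/def2-TZVP.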